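We begin with what the forecaster had in front of it: the structures, the bonds that change, the level and the medium. Every number of the calculation stayed out of its sight, so it had no energy, no length and no bond order. We put the same drawing on the board and read it from left to right: `Cl/[CH:4]=[CH:2]/[CH:8]=[CH2:9].Fc1cccc(C[CH:5]=[O:7])c1>>Fc1cccc(C[C@@H:5]2[CH2:9][CH:8]=[CH:2][C@H:4](Cl)[O:7]2)c1`. As drawn, from left to right, this step is a hetero-Diels-Alder reaction of a diene with a heterodienophile. Partner A is `[CH2:9]=[CH:8]/[CH:2]=[CH:4]/Cl`, which bears C2, C4, C8 and C9, and partner B is `[O:7]=[CH:5]Cc1cccc(F)c1`, which bears C5 and O7.

Let us read the labels off the drawing. In partner A the chlorine stands on C4, and C4 is doubly bonded to C2. C8 is doubly bonded to C9, and C9 is the methylene end of the chain. In partner B, C5 is the carbonyl carbon and O7 is its oxygen, and the fluorophenyl ring hangs from C5 through a methylene group. Two bonds form, C9-C5 and C4-O7. C5-O7 drops to a single bond, C2-C4 and C9-C8 drop to single bonds, and C8-C2 rises to a double bond. Walking round the product from O7 we pass C5, C9, C8, C2 and C4 and come back to O7, so the new ring has six members, and the chlorine stays on C4 beside the ring oxygen.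

Now we follow the forecaster's reasoning. The forecaster judged a carbonyl group to be a poor partner for an unactivated diene. It reasoned that the climb with no Lewis acid present should exceed that of an all-carbon case with an activated alkene. It thought the arm on C5 would be a spectator that neither activates nor blocks much. The forecaster reasoned that the lone pairs on chlorine could stabilize a positive charge developing on C4. It expected the oxygen end of the carbonyl to approach C4 and the electrophilic carbon C5 to pair with C9. It expected C9-C5 to be the shorter and more advanced contact, while it expected C4-O7 to trail. Both contacts should stay stretched relative to their final lengths. The forecaster concluded that the transition state should be central, with one bond advanced and the other trailing.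

We turn to the calculation, and to the orbitals of the separated partners. Partner A shows the HOMO of partner A at -6.5 eV at B3LYP-D3(BJ)/def2-SVP and the LUMO of partner A at -1.2 eV at B3LYP-D3(BJ)/def2-SVP. Partner B shows the HOMO of partner B at -6.8 eV at B3LYP-D3(BJ)/def2-SVP and the LUMO of partner B at -0.9 eV at B3LYP-D3(BJ)/def2-SVP. Across the pair, the gap from the HOMO of partner A to the LUMO of partner B at B3LYP-D3(BJ)/def2-SVP, 5.6 eV, and the gap from the HOMO of partner B to the LUMO of partner A at B3LYP-D3(BJ)/def2-SVP, 5.6 eV, are about the same.

Next comes the height of the climb. Here the level is ωB97X-D/def2-TZVP//B3LYP-D3(BJ)/def2-SVP in the gas phase, energies are told in electronic energy and a barrier is measured from the separated molecules, save where something else is named. The path we follow is the endo one, and at the saddle point the reacting atoms form a ring of six atoms. For the height of that saddle point, one set of structures, the saddle point and the minima on both sides as optimised at B3LYP-D3(BJ)/def2-SVP, gives a barrier in electronic energy above the separated molecules in the gas phase of 15.6 kcal/mol at B3LYP-D3(BJ)/def2-SVP, 28.1 kcal/mol at B3LYP/6-31G(d), 13.7 kcal/mol at PBE0-D3(BJ)/def2-SVP, 19.2 kcal/mol at ωB97X-D/def2-SVP and 23.9 kcal/mol at ωB97X-D/def2-TZVP. The blind forecast of 28.0 kcal/mol for the barrier in electronic energy above the separated molecules at ωB97X-D/def2-TZVP//B3LYP-D3(BJ)/def2-SVP in the gas phase lies 4.1 kcal/mol over the calculated value. The step as a whole carries a reaction energy of -29.7 kcal/mol at ωB97X-D/def2-TZVP//B3LYP-D3(BJ)/def2-SVP in the gas phase, in electronic energy, between the separate, relaxed molecules of the two sides.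

What do the reacting atoms look like at the top of the climb? We take the carbon-carbon bond to begin with, and we write its final value on the board: C9-C5 measuring 1.53 Å at the product end of the path. The optimised saddle point has C9-C5 measuring 1.93 Å at the transition state. The forecast of 2.10 Å for C9-C5 is 0.17 Å longer than the calculated value. The carbon-oxygen bond gets the same treatment, and its final value is C4-O7 measuring 1.36 Å at the product end of the path. At the saddle point the structure shows C4-O7 measuring 2.15 Å at the transition state. The forecast of 2.30 Å for C4-O7 is 0.15 Å longer than the calculated value and counts as a hit.

Lengths alone leave open how far each bond has come, so we bring in the electronic side. Bond orders are Wiberg bond orders in the IAO basis and charges are IAO charges, at B3LYP-D3(BJ)/def2-SVP. The two new contacts show C9-C5 with a bond order of 0.53 at the transition state and C4-O7 with a bond order of 0.29. Along the carbon chain we read C8-C2 with a bond order of 1.42 and C9-C8 with a bond order of 1.36. Beside these we write C2-C4 with a bond order of 1.46 and C5-O7 with a bond order of 1.42. How far along the path does that place the saddle point? C9-C5 stands at 53% of its change in bond order, and C4-O7 stands at 26% of its change in bond order. The two forming bonds have made 39% of their change in bond order on average, with a synchronicity of 0.65 at the transition state. The blind forecast that the transition state would be central does not hold: the transition state is early.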